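`CC[C:3](=[CH2:9])[CH:6]=[O:2].C1C[CH:5]=[CH:4]1>>CC[C:3]1=[CH:6][O:2][C@H:5]2CC[C@H:4]2[CH2:9]1`

`Cl[C:3](=[CH2:9])[CH:6]=[O:2].C1C[CH:5]=[CH:4]1>>Cl[C:3]1=[CH:6][O:2][C@@H:5]2CC[C@@H:4]2[CH2:9]1`

As drawn, from left to right, either reaction is a hetero-Diels-Alder reaction of a heterodiene with an alkene.

Same in both: the partner is cyclobutene, a four-membered ring whose one double bond joins C4 and C5. Also the same: the skeleton of the heterodiene, an unsaturated aldehyde. Its four-atom chain runs O2, C6, C3, C9, with O2 double-bonded to the aldehyde carbon C6 and the methylene end C9 double-bonded to C3. The two ends of that chain bond to the alkene carbons: C9-C4 forms and O2-C5 forms. No bond is drawn as breaking outright. Inside the chain, C6-O2 drops to a single bond, C9-C3 drops to a single bond, and C3-C6 rises to a double bond. In the partner, C4-C5 drops to a single bond.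

The one change is the group on C3: the ethyl member has an ethyl group there, the chloro member a chlorine atom. No new bond forms at C3 itself. It is an inner carbon of the chain, directly bonded to C9, an atom that gains a bond. Each product has a six-membered ring of O2, C6, C3, C9, C4 and C5, holding the C3-C6 double bond and fused at C4 and C5 to the four-membered ring. The ethyl group or chlorine atom stays on C3.

All barriers here are electronic energies in the gas phase; which barrier is the lower is said only for gaps over 1.0 kcal/mol; each structure is the one optimised at B3LYP-D3(BJ)/def2-SVP, whatever the level of its energy; the two barriers have the same kind of zero: the separated molecules.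

At B3LYP-D3(BJ)/def2-SVP the calculation gives 17.0 kcal/mol for the ethyl member and 12.9 kcal/mol for the chloro member, a gap of 4.1 kcal/mol with the chloro member as the lower.

The barriers at B3LYP-D3(BJ)/def2-TZVP are 20.7 kcal/mol for the ethyl member and 15.9 kcal/mol for the chloro member, a gap of 4.8 kcal/mol with the chloro member as the lower.

From B3LYP-D3(BJ)/def2-SVP to B3LYP-D3(BJ)/def2-TZVP the ethyl member's barrier moves by +3.7 kcal/mol and the chloro member's by +3.0 kcal/mol; taken as the chloro member's barrier less the ethyl member's, the gap is -4.1 kcal/mol at B3LYP-D3(BJ)/def2-SVP and -4.8 kcal/mol at B3LYP-D3(BJ)/def2-TZVP, a move of 0.7 kcal/mol.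

For the 110 pairs counted in this class, which 138 reactions make up, barriers move by 3.7 kcal/mol in the median, gaps by 0.3 kcal/mol, each taken without its sign; in eight of ten pairs the gap moves by 0.6 kcal/mol at most; the order that is called at B3LYP-D3(BJ)/def2-SVP, in 65 pairs, stands at B3LYP-D3(BJ)/def2-TZVP in 63, is turned round in none and is too close to call in 2; this pair is among those counted.

For a further pair of this class, the gap at B3LYP-D3(BJ)/def2-TZVP is estimated as the gap at B3LYP-D3(BJ)/def2-SVP, plus or minus 0.6 kcal/mol in eight cases of ten; against a gap's 0.3 kcal/mol, a barrier's own median move is 3.7 kcal/mol: twice as much or more; these numbers leave aside how near either level comes to the truth.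

Here the gap moves by 0.7 kcal/mol, which is beyond the allowance of 0.6 kcal/mol; the order of the two holds, with the chloro member the lower at B3LYP-D3(BJ)/def2-SVP as at B3LYP-D3(BJ)/def2-TZVP.

How often such an estimate holds was counted on some computed cases of the class; for further cases it may hold less often.

Each member's transition state is the exo one; the endo paths are not compared here.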